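The forecaster could see the structures, the list of bonds that change, the level and the medium, and it could see no number of the calculation. The reaction as drawn is `C=[C:6](N)[CH2:5][C:3](C)(N)[O:4]C>>C[C:3](N)=[CH2:5].C=[C:6](N)[O:4]C`. C3 carries a methyl group, an amino group, the methoxy oxygen O4 and the methylene C5. C5 is joined to C6, and C6 carries an amino group and a terminal methylene. On the product side, C3 and C5 are the double bond of `[CH2:5]=[C:3](C)N`, and O4 is bonded to C6 in `C=[C:6](N)[O:4]C`. So C6-O4 forms, C5-C6 breaks, C3-O4 breaks and C3-C5 rises to a double bond. The bonds in play run round the four atoms C3, O4, C6 and C5, and one molecule becomes two.

From these structures the forecaster reasoned that the amino group on C3 would give the main push. It thought that the departing oxygen would take up electron density as C3-O4 lengthened, and that C3 would take on iminium character stabilised by nitrogen. The forecaster expected C5-C6 to break with its electrons flowing toward C5. It reasoned that any positive charge on C6 would be spread by the amino group and the methylene end, and that the partly negative oxygen would be drawn to C6. The forecaster pictured a polarised transition state that would have C3-O4 close to broken, C5-C6 partly broken and C6-O4 only starting to form. It expected C6-O4 to be the longer of the two carbon-oxygen distances there. The forecaster concluded that the transition state would be late, since the forming bond would still be long while both breaking bonds would have come a long way. For the barrier, the forecaster argued that push-pull stabilisation by the two amino groups should bring it well below that of a nonpolar shift. It reasoned that the small ring and the lost carbon-carbon bond should keep it above ordinary pericyclic values.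

Now the calculation, starting with the energies. Energies are given in electronic energy at ωB97M-V/def2-TZVP//B3LYP-D3(BJ)/def2-SVP in the gas phase, unless something else is named, and a barrier is counted from the minimum at the reactant end of the path. The step as a whole comes with a reaction energy of 10.0 kcal/mol in electronic energy between the minima at the two ends of the path at ωB97M-V/def2-TZVP//B3LYP-D3(BJ)/def2-SVP in the gas phase. For the climb, the calculation gives a 70.9 kcal/mol barrier in electronic energy above the minimum at the reactant end of the path at ωB97M-V/def2-TZVP//B3LYP-D3(BJ)/def2-SVP in the gas phase. The blind forecast of 32.0 kcal/mol for the barrier in electronic energy above the minimum at the reactant end of the path at ωB97M-V/def2-TZVP//B3LYP-D3(BJ)/def2-SVP in the gas phase lies 38.9 kcal/mol under the calculated value.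

On to the geometry, and the old bond of the methoxy oxygen is the place to begin. The computed path has C3-O4 measuring 1.44 Å at the reactant end of the path and then C3-O4 measuring 2.30 Å at the transition state. The forecast of 2.10 Å for C3-O4 is 0.20 Å shorter than the calculated value. The new bond of that oxygen comes next. The optimised structure has C6-O4 measuring 1.69 Å, set against C6-O4 measuring 1.36 Å at the product end of the path. The blind forecast of 2.30 Å for C6-O4 at the transition state is 0.61 Å longer than the calculated value. For the carbon-carbon bond that breaks, the path runs from C5-C6 measuring 1.51 Å at the reactant end of the path to C5-C6 measuring 1.60 Å at the transition state.

The saddle point itself has a single imaginary frequency of 383i cm-1, and the path runs in one stage. Which motion does that mode carry? C6-O4 makes up 82% of the stretching of the three forming and breaking bonds in the imaginary mode, and C3-O4 makes up 10% of the stretching of the three forming and breaking bonds in the imaginary mode. The remainder sits in the carbon-carbon bond: C5-C6 makes up 8% of the stretching of the three forming and breaking bonds in the imaginary mode.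

Now for electrons, and a note on the conventions: charges are IAO charges and bond orders are Wiberg bond orders in the IAO basis, at B3LYP-D3(BJ)/def2-SVP. Oxygen O4 carries a charge of -0.42 e on O4 at the reactant end of the path and then a charge of -0.54 e on O4 at the transition state. The atom that receives it has a charge of 0.13 e on C6 at the reactant end of the path and then a charge of 0.27 e on C6 at the transition state. The atom that gives it up has a charge of 0.33 e on C3 at the reactant end of the path and then a charge of 0.30 e on C3 at the transition state.

How far has each bond come? The structure has a C6-O4 bond order of 0.55, a C5-C6 bond order of 0.85 and a C3-O4 bond order of 0.12. The link between C3 and C5 stands at a C3-C5 bond order of 1.08. In terms of progress, C3-O4 has made 86% of its change in bond order. C6-O4 has made 53% of its change in bond order, and C5-C6 has made 16% of its change in bond order. Along the path C3-O4 changes before C6-O4, and along the path C6-O4 changes before C5-C6. On average the three forming and breaking bonds stand at 51% of their change in bond order at the transition state, and the computed structure has a synchronicity of 0.65 at the transition state. As for where the saddle point stands on the path, the blind forecast that the transition state would be late does not hold: the transition state is central.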